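The starting ring, `O=[S:3]1(=O)[CH2:5][CH:9]=[CH:4][C@H:7]1F`, has five members: one sulfur and four carbons. The sulfur, S3, carries two oxygens and has a carbon on each side. C5 is a plain methylene group with nothing on it but hydrogens. C7 is the carbon that carries the fluorine and one hydrogen. Between those two carbons sit C9 and C4, joined by the ring's double bond, with C4 next to C7.

The reaction is `O=[S:3]1(=O)[CH2:5][CH:9]=[CH:4][C@H:7]1F>>O=[S:3]=O.F/[CH:7]=[CH:4]/[CH:9]=[CH2:5]`. Reading it as I read any scheme, sulfur dioxide leaves and an open chain remains, the diene `[CH2:5]=[CH:9]/[CH:4]=[CH:7]/F`, with the fluorine at one end. C5-S3 breaks and C7-S3 breaks. C5-C9 rises to a double bond, C4-C7 rises to a double bond, and C9-C4 drops to a single bond.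

If I want that diene from this ring, two things interest me. How high is the barrier to losing sulfur dioxide? And how far does the figure differ from one level of theory to another?

The saddle point and the minima on both sides were optimised at B3LYP-D3(BJ)/def2-SVP. The two other levels, M06-2X/6-311+G(d,p) and ωB97M-V/def2-TZVP, are single points on those structures. For the energies here, the level is B3LYP-D3(BJ)/def2-SVP in the gas phase and the energies are given in electronic energy, unless something else is named; a barrier is counted from the reactant at its lowest located minimum.

Start with the shifts, taking the levels in that order. Going from B3LYP-D3(BJ)/def2-SVP to M06-2X/6-311+G(d,p)//B3LYP-D3(BJ)/def2-SVP, in electronic energy in the gas phase, raises the barrier, counted from the reactant at its lowest located minimum, by 9.0 kcal/mol. The remaining level comes next: going from B3LYP-D3(BJ)/def2-SVP to ωB97M-V/def2-TZVP//B3LYP-D3(BJ)/def2-SVP, in electronic energy in the gas phase, raises the barrier, counted from the reactant at its lowest located minimum, by 14.4 kcal/mol.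

What, then, is the barrier itself at each level? In the calculation, the barrier in electronic energy above the reactant at its lowest located minimum in the gas phase, always with the saddle point and the minima on both sides as optimised at B3LYP-D3(BJ)/def2-SVP, comes to 14.8 kcal/mol at B3LYP-D3(BJ)/def2-SVP, 23.8 kcal/mol at M06-2X/6-311+G(d,p) and 29.2 kcal/mol at ωB97M-V/def2-TZVP.

Now the balance of the whole step, with the ring on one side and sulfur dioxide and the diene on the other. What does each level give for it? The step starts from a -0.1 kcal/mol reaction energy in electronic energy between the separate, relaxed molecules of the two sides at B3LYP-D3(BJ)/def2-SVP in the gas phase. The next entry for the same ring and its two fragments is a 6.9 kcal/mol reaction energy in electronic energy between the separate, relaxed molecules of the two sides at M06-2X/6-311+G(d,p)//B3LYP-D3(BJ)/def2-SVP in the gas phase. The third level gives the step an 11.2 kcal/mol reaction energy in electronic energy between the separate, relaxed molecules of the two sides at ωB97M-V/def2-TZVP//B3LYP-D3(BJ)/def2-SVP in the gas phase.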